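The bonds to be made and broken stand in `O=[C:1]([CH3:3])[N-:8][O:5][C:9](=O)c1ccc(Cl)cc1>>O=[C:1]=[N:8][CH3:3].O=[C:9](c1ccc(Cl)cc1)[O-:5]`: C3-N8 forms, while C3-C1 and N8-O5 break. In the reactant `[CH3:3][C:1](=O)[N-:8][O:5][C:9](=O)c1ccc(Cl)cc1`, the formal negative charge sits on N8. This nitrogen is bonded to C1 and to O5. C1 carries a carbonyl oxygen and the methyl carbon C3. O5 links N8 to C9, which carries a second carbonyl oxygen and a benzene ring with one chlorine. The methyl group has to move from C1 to N8, and O5 has to leave with C9. So N8 ends with bonds to C1 and C3, and its bond to O5 is gone. C1 ends with N8 and its oxygen as neighbours. On the right stand `[CH3:3][N:8]=[C:1]=O`, in which C1-N8 rises to a double bond, and `O=[C:9]([O-:5])c1ccc(Cl)cc1`, in which O5 carries the negative charge.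

The step drawn here, read from left to right, is a Lossen rearrangement of an O-acyl hydroxamate anion to an isocyanate and a carboxylate ion.

What remains open is the path itself, taken from the reactant end to the product end. What follows is electronic energy at B3LYP-D3(BJ)/ma-def2-SVP (with p functions on hydrogen) in a conductor-like polarizable continuum model of water wherever nothing else is named, with each barrier counted from the minimum at the reactant end of the path; the geometries were optimised in that medium too. The charges are IAO charges and the bond orders are of Wiberg's kind, in the IAO basis.

Take the atoms around N8, which has to gain C3 and lose O5, and C1, which has to lose C3. Along these bonds, at 2% of the stretch of the path in which the bonds change the electronic energy at B3LYP-D3(BJ)/ma-def2-SVP (with p functions on hydrogen) in a conductor-like polarizable continuum model of water is 10.9 kcal/mol above the minimum at the reactant end of the path, with C3-N8 at 2.35 Å (bond order 0.03), C3-C1 at 1.55 Å (0.94), N8-O5 at 1.63 Å (0.79).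

The path runs in one stage. Where does the transition state lie? The transition state lies at 45% of the stretch of the path in which the bonds change.

How high is that saddle point? The climb comes out as a barrier of 27.5 kcal/mol in electronic energy above the minimum at the reactant end of the path at B3LYP-D3(BJ)/ma-def2-SVP (with p functions on hydrogen) in a conductor-like polarizable continuum model of water. Beside it stands a barrier of 28.7 kcal/mol in electronic energy above the minimum at the reactant end of the path at ωB97M-V/def2-TZVP//B3LYP-D3(BJ)/ma-def2-SVP (with p functions on hydrogen) in a conductor-like polarizable continuum model of water.

How far have the bonds come at the transition state? Judged by how far the bond changes have come at the transition state, 50% on average (under 40% early, over 60% late), the transition state is central; the per cent of the stretch says where it lies on the way, which is another measure.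

Do the bonds change together or one after the other? Along the path N8-O5 changes before C3-N8, and along the path C3-C1 lags behind N8-O5.

At which points of the stretch does each bond reach the middle of its change? N8-O5 reaches half of its change at 31% of the stretch of the path in which the bonds change, C3-N8 reaches half of its change at 56% of that stretch, and C3-C1 reaches half of its change at 50% of that stretch.

Returning to C3, N8 and O5, at 100% of the stretch of the path in which the bonds change the electronic energy at B3LYP-D3(BJ)/ma-def2-SVP (with p functions on hydrogen) in a conductor-like polarizable continuum model of water is 13.3 kcal/mol below the minimum at the reactant end of the path, with C3-N8 at 1.50 Å (bond order 0.91), C3-C1 at 2.13 Å (0.06), N8-O5 at 2.70 Å (0.01).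

At 100% of that stretch the path is not yet at its end: the energy there lies 22.5 kcal/mol above the minimum at the product end of the path. The whole step comes with a reaction energy of -35.8 kcal/mol in electronic energy between the minima at the two ends of the path at B3LYP-D3(BJ)/ma-def2-SVP (with p functions on hydrogen) in a conductor-like polarizable continuum model of water.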